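`[Cu:3]<-1(<-[C:1]2N(c3c(C)cccc3C)C=CN2c2c(C)cccc2C)([B:5]2OC(C)(C)C(C)(O2)C)<-[CH2:2]=[CH:4]1Cn1c(nc2ccccc21)N1CCNCC1`

Next to the metal I find a boron group, an alkene and a ring carbon. B5 heads a five-membered ring with two oxygens, and the carbons of that ring carry methyl groups. C2-C4 is the alkene, and Cu3 holds it side-on. C2 is the terminal methylene. C4 carries a methylene of its own, and at the end of that group hangs a fused aromatic ring system bearing a saturated six-membered ring with two nitrogens. Here is the step: `[Cu:3]<-1(<-[C:1]2N(c3c(C)cccc3C)C=CN2c2c(C)cccc2C)([B:5]2OC(C)(C)C(C)(O2)C)<-[CH2:2]=[CH:4]1Cn1c(nc2ccccc21)N1CCNCC1>>[Cu:3]([C@@H:4](Cn1c(N2CCNCC2)nc2c1cccc2)[CH2:2][B:5]1OC(C)(C(C)(C)O1)C)<-[C:1]1N(c2c(C)cccc2C)C=CN1c1c(C)cccc1C`. At the start Cu3 holds a dixylyl imidazolylidene carbene. C1 is the carbon of that ligand bonded to Cu3, and it stands between the two nitrogens of a five-membered ring. Now I ask which atoms move. In the drawing C2-B5 forms while Cu3-B5 and Cu3-C2 break. As drawn, the step is an insertion of an alkene into a copper-boron bond that leaves copper on the inner carbon. In the end drawing C4 is a stereocentre carrying hydrogen, Cu3, C2 and its methylene.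

What does the drawing leave open? Which end of the alkene takes boron, and who settled that? Did any other part of the molecule get a chance to react? Which spin state holds here? How far has Cu3-B5 stretched at the top? Does Cu3-C2 let go early or late? How long is C2-B5 at the top and at the end? How tall is the climb, and how deep is the end? The neural network potential OrbMol v2 gave both energies and geometries; OrbMol v2 approximates ωB97M-V/def2-TZVPD, and a small network taught at this level on like steps corrected energies and geometries alike. The drawing set the direction of addition, the calculation did not choose it, and the direction with Cu3 on C2 is not covered here. No other reactive group of the molecule was examined. All three points were treated with paired spins, as a singlet.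

Now I go through the shape. I follow the boron first. Cu3-B5 is 2.05 Å in the reactant form and 2.12 Å at the saddle point. Then I take the terminal carbon. Cu3-C2 is 2.02 Å in the reactant form, 2.00 Å in the transition structure and 2.90 Å in the product form. Then I turn to the inner carbon. Cu3-C4 stands at 2.02 Å at the transition state, against 2.13 Å in the reactant form and 1.96 Å in the product form. Next I watch the old alkene. In the reactant form C4-C2 is 1.38 Å, at the saddle point 1.48 Å, in the product form 1.54 Å. Now the carbene. Cu3-C1 is 1.97 Å in the reactant form, 1.91 Å at the transition state and 1.93 Å in the product form. Last, I come to the new bond. In the product form C2-B5 comes to 1.57 Å. The saddle-point length of C2-B5 is left out, as the method fixes it less well.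

Now the energies. Energies are gas-phase electronic energy, measured from the starting form. The climb takes a barrier of 10.2 kcal/mol. The barrier is that of one starting conformer. The second minimum sits 23.6 kcal/mol below the first. I also note a return barrier of 33.8 kcal/mol. The electronic energies hold no zero-point energy.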